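Let's put the two molecules on the board and look at what sits on the reacting atoms. We take the methyl member as our drawing, `C[C:1]1=[CH:6][CH:5]=[CH:8]C1.O=C/[CH:4]=[CH:2]/Cl>>C[C@@:1]12C[C@@H:8]([CH:5]=[CH:6]1)[C@@H:4](C=O)[C@@H:2]2Cl`. The diene is `C[C:1]1=[CH:6][CH:5]=[CH:8]C1`: C1 carries the methyl group and is doubly bonded to C6, C5 is doubly bonded to C8, and a methylene links C8 back to C1. The dienophile is `O=C/[CH:4]=[CH:2]/Cl`: C2 carries a chlorine, C4 carries the aldehyde group, and these two carbons share the double bond. We have four members: methyl, chloro, ethyl and methoxy. All four keep this dienophile and differ only in the group on C1. C1-C2 forms at the carbon that bears the varied group, and C8-C4 forms at the other end of the diene, where C8 carries a hydrogen.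

The remaining changes can be read from the drawing too: C1-C6 drops to a single bond, C5-C8 drops to a single bond, C2-C4 drops to a single bond, and C6-C5 rises to a double bond. In every member the reacting atoms form a ring of six atoms at the transition state.

Now for what varies. In `C[C:1]1=[CH:6][CH:5]=[CH:8]C1` and `CC[C:1]1=[CH:6][CH:5]=[CH:8]C1` the atom attached to C1 is a carbon: the methyl group, and the ethyl group with one carbon added. In `ClC1=CC=CC1` and `COC1=CC=CC1` it is a heteroatom: a chlorine in the chloro member, and an oxygen with its methyl beyond it in the methoxy member. That gives us two pairs on the board, and in all four the group stands directly on a reacting carbon, the one that becomes bonded to the carbon with the chlorine.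

The forecaster reasoned from the structures alone that electron density pushed into the diene would lower the barrier. It reasoned that the methoxy group would be the strongest donor of the four and would give the lowest barrier. Methyl and ethyl were expected to donate about equally, and the forecaster judged that the larger ethyl group would cost a little more at the forming bond. That should put methyl below ethyl. The chloro group should withdraw electron density from the diene, and it should also set two chlorines across the forming C1-C2 bond. The forecaster judged that the chloro member would have the highest barrier.

Let's set the energies down. What follows is electronic energy at ωB97M-V/def2-TZVP on geometries from B3LYP-D3(BJ)/def2-SVP in the gas phase wherever nothing else is named, with each barrier counted from the separated molecules. The blind forecast that the barriers would rise in the order the methoxy member, the methyl member, the ethyl member and the chloro member does not hold: in rising order of the barrier in electronic energy above the separated molecules at ωB97M-V/def2-TZVP//B3LYP-D3(BJ)/def2-SVP in the gas phase: the ethyl member, 13.8 kcal/mol, and the methyl member, 13.8 kcal/mol, about the same; the methoxy member, 14.9 kcal/mol, and the chloro member, 15.2 kcal/mol, about the same. Across the four members we have a range of 1.4 kcal/mol between the lowest and the highest value of the barrier in electronic energy above the separated molecules at ωB97M-V/def2-TZVP//B3LYP-D3(BJ)/def2-SVP in the gas phase in the series. Beside it we can write a range of 1.8 kcal/mol between the lowest and the highest value of the barrier in electronic energy above the separated molecules at B3LYP-D3(BJ)/def2-SVP in the gas phase in the series.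

Which other quantity changes from member to member? We try the reaction energy. In rising order of the reaction energy in electronic energy between the separate, relaxed molecules of the two sides at ωB97M-V/def2-TZVP//B3LYP-D3(BJ)/def2-SVP in the gas phase: the ethyl member, -30.7 kcal/mol, and the methyl member, -30.4 kcal/mol, and the chloro member, -29.7 kcal/mol, about the same; the methoxy member, -26.4 kcal/mol.

Next we go to the two forming bonds at the saddle point, starting at the hydrogen-bearing end of the diene. In rising order of the length of C8-C4 at the transition state: the methoxy member, 2.25 Å; the chloro member, 2.35 Å, and the methyl member, 2.35 Å, and the ethyl member, 2.36 Å, about the same. Then we turn to the bond at the carbon with the varied group. We write down C1-C2 measuring 2.12 Å at the transition state of the methyl member and C1-C2 measuring 2.11 Å at the transition state of the chloro member. Beside those go C1-C2 measuring 2.11 Å at the transition state of the ethyl member and C1-C2 measuring 2.14 Å at the transition state of the methoxy member.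

How far has each new bond come? The bond orders are of Wiberg's kind, in the IAO basis, at B3LYP-D3(BJ)/def2-SVP. C1-C2 stands at 46% of its change in bond order at the transition state of the methyl member, and C8-C4 stands at 31% of its change in bond order. C1-C2 stands at 45% of its change in bond order at the transition state of the chloro member, while C8-C4 stands at 32% of its change in bond order. C1-C2 stands at 46% of its change in bond order at the transition state of the ethyl member, and C8-C4 stands at 31% of its change in bond order. On the last line of the board, C1-C2 stands at 43% of its change in bond order at the transition state of the methoxy member, and C8-C4 stands at 37% of its change in bond order. The transition state is early in all four members.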